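Which bonds have to be made and broken in `C[C:8](=O)[O:5]/[C:4](C)=[C:2](/c1cccnc1)[C:3](C(F)(F)F)=[O:1]>>C[C:8](=O)[O:1]/[C:3](C(F)(F)F)=[C:2](/c1cccnc1)[C:4](C)=[O:5]`, and what sits at each reacting atom?

O1-C8 has to be made and O5-C8 has to be broken. The step drawn here, read from left to right, is a 1,5-shift of an acyl group between the two oxygens of an enol ester of a 1,3-dicarbonyl compound.

Start with the reactant. C8 is the carbonyl carbon of an acetyl group: it bears a methyl group and its own doubly bonded oxygen, which takes no part in the bond changes. C8 is joined to O5, and O5 is joined to C4, so the acetyl group stands on the enol oxygen. C4 bears a methyl group and is doubly bonded to C2. C2 bears a pyridine ring and is singly bonded to C3. That ring has six atoms, and one ring carbon stands between the point of attachment and the ring nitrogen. C3 bears a trifluoromethyl group and is doubly bonded to O1, a carbonyl oxygen with nothing else attached. The chain O5, C4, C2, C3, O1 therefore links the two oxygens that share the acetyl carbon in this step.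

Four further bonds change in the same step. C3-C2 rises to a double bond and C4-O5 rises to a double bond, while O1-C3 drops to a single bond and C2-C4 drops to a single bond.

What is new in the product, `C[C:8](=O)[O:1]/[C:3](=[C:2](\[C:4](C)=[O:5])c1cccnc1)C(F)(F)F`, is the acetyl group on O1, the enol double bond at C3, which keeps its trifluoromethyl group, and a ketone carbonyl at C4, which keeps its methyl group.

Counted from the reactant at its lowest located minimum: electronic energies, gas phase, geometries from B3LYP-D3(BJ)/def2-SVP throughout. -0.1 kcal/mol: by so much this step's barrier moves from B3LYP/def2-SVP, 13.2 kcal/mol, to B3LYP-D3(BJ)/def2-SVP, 13.1 kcal/mol. Over 160 steps of the class, computed alike, that change has a median of -0.1 kcal/mol; its middle eight tenths run from -1.7 kcal/mol to +0.3 kcal/mol: this step lies inside that span. Between B3LYP/def2-SVP and B3LYP-D3(BJ)/def2-SVP the class's median move is small, -0.1 kcal/mol: on a next step of this class computed alike it is the allowance that counts: 1.6 kcal/mol around the barrier at B3LYP/def2-SVP with the median added, as in eight of ten or more of these steps. Tried on this step: 13.1 kcal/mol expected, 13.1 kcal/mol found at B3LYP-D3(BJ)/def2-SVP: off by 0.0 kcal/mol, inside the allowance.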